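What did the forecaster have to go on, and what was kept from it? It had the two drawn structures, `C=[CH:3][CH2:8][C:9](=[O:4])O` and `C=COC(=C)O`, the list of bonds that change, and the method to be used. It had no energy, no length and no bond order.

The drawings themselves say this much. C3 is the inner carbon of the vinyl group and is bonded to the methylene carbon C8. C8 is bonded to the carboxyl carbon C9, which carries the carbonyl oxygen O4 and a hydroxyl group. In the product C3 sits on O4. C3-O4 forms, C8-C3 breaks, C8-C9 rises to a double bond and C9-O4 drops to a single bond. The labelled reaction is `C=[CH:3][CH2:8][C:9](O)=[O:4]>>C=[CH:3][O:4][C:9](O)=[CH2:8]`. The reacting atoms C3, C8, C9 and O4 form a ring of four atoms at the transition state.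

How did the reasoning go from there? The forecaster reasoned that a closed-shell migration around four centres has no favourable orbital pathway. It reasoned that the trigonal migrating carbon could not invert easily, and that the hydroxyl group and the terminal vinyl carbon would give almost no support. The only help was expected from the lone pairs on O4 and from some shift of density onto the carboxyl fragment. The barrier should therefore be very high for a thermal step. For the geometry, the forecaster pictured C3 as a bridge roughly midway between C8 and O4, with both partial bonds expected to be long. The forming bond was expected to be the shorter of the two, since the forecaster thought of oxygen as the smaller atom and of the new bond as short in the product. The forecaster judged the product to be less stable than the acid, so the saddle point should look more like the product.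

What has to be known first is whether the saddle point is a proper one and where C3 stands in it. The optimised structure has a single imaginary frequency of 925i cm-1, and the path runs in one stage. The breaking bond starts from a C8-C3 distance of 1.50 Å at the reactant end of the path. At the saddle point the calculation finds a C8-C3 distance of 2.05 Å at the transition state. On this bond, the forecast of 2.08 Å for C8-C3 came out 0.03 Å too long, which counts as a hit. The next question is the contact to oxygen, for which the same structure shows a C3-O4 distance of 1.74 Å. The forecast of 1.92 Å for C3-O4 came out 0.18 Å too long.

Lengths alone do not say how far a bond has come, and that needs a convention: the charges are IAO charges and the bond orders are of Wiberg's kind, in the IAO basis, at B3LYP-D3(BJ)/def2-SVP. With it, the saddle point has C3-O4 with a bond order of 0.53 at the transition state and C8-C3 with a bond order of 0.49. Counted as progress, the two forming and breaking bonds have made 52% of their change in bond order on average. As for the place of the saddle point on the path, the blind forecast that the transition state would be late does not hold: this is a central transition state.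

How high is it? Before any energy, the convention: energies are given in electronic energy at M06-2X/def2-TZVP//B3LYP-D3(BJ)/def2-SVP in the gas phase, unless something else is named, and a barrier is counted from the minimum at the reactant end of the path. The end points are separated by a 30.4 kcal/mol reaction energy in electronic energy between the minima at the two ends of the path at M06-2X/def2-TZVP//B3LYP-D3(BJ)/def2-SVP in the gas phase. Does the height depend on the functional? One check gives a 92.3 kcal/mol barrier in electronic energy above the minimum at the reactant end of the path at ωB97M-V/def2-TZVP//B3LYP-D3(BJ)/def2-SVP in the gas phase. The reference value is a 93.1 kcal/mol barrier in electronic energy above the minimum at the reactant end of the path at M06-2X/def2-TZVP//B3LYP-D3(BJ)/def2-SVP in the gas phase. Against that number, the blind forecast of 66.0 kcal/mol for the barrier in electronic energy above the minimum at the reactant end of the path at M06-2X/def2-TZVP//B3LYP-D3(BJ)/def2-SVP in the gas phase came out 27.1 kcal/mol too low.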